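Start with the groups around the reacting atoms in `CC(=O)N(C)[C@@H]1C[C@H:2]2[CH:4]=[CH:5][C@@H:8]1[C:3](=O)[O:7]2>>O=[C:3]=[O:7].CC(=O)N(C)[C@@H]1C[CH:2]=[CH:4][CH:5]=[CH:8]1`. The step drawn here, read from left to right, is a retro-Diels-Alder loss of carbon dioxide from the bicyclic adduct of a 2-pyrone and an alkene. C8 and C2 are the two bridgeheads of the bicycle, and each carries one hydrogen. C8 bears the lactone carbonyl carbon C3, and its neighbour on the saturated bridge is the ring carbon carrying the amide nitrogen, which has a methyl and an acetyl group on it. C2 bears the ring oxygen O7, and its neighbour on that bridge is an unsubstituted methylene. The third bridge is the double bond between C4 and C5, with C4 attached to C2 and C5 attached to C8. Two bonds break: C8-C3 and C2-O7. The lactone bridge leaves as carbon dioxide, in which O7-C3 rises to a double bond. The remaining six-membered carbon ring is a cyclohexadiene: C8-C5 and C4-C2 each rise to a double bond, and C5-C4 drops to a single bond. C8 now bears hydrogen, C5 and the nitrogen-bearing carbon; C2 bears hydrogen, C4 and the methylene. Electronic energies in the gas phase, barriers from the reactant at its lowest located minimum; both levels on geometries from B3LYP-D3(BJ)/def2-SVP. Between B3LYP-D3(BJ)/def2-SVP and ωB97M-V/def2-TZVP this step's barrier moves by +7.0 kcal/mol: from 31.2 kcal/mol to 38.2 kcal/mol. Over 244 steps of the class, computed alike, that change has a median of +6.9 kcal/mol; its middle eight tenths run from +6.3 kcal/mol to +7.3 kcal/mol: this step lies inside that span. Take the barrier at B3LYP-D3(BJ)/def2-SVP of a next step computed alike and add the median of its class; the barrier at ωB97M-V/def2-TZVP should lie within 0.6 kcal/mol of that: of the steps counted, eight of ten or more bear that out. This step's own barriers, 31.2 kcal/mol at B3LYP-D3(BJ)/def2-SVP and 38.2 kcal/mol at ωB97M-V/def2-TZVP, differ by 7.0 kcal/mol; adding the median gives 38.1 kcal/mol and leaves 0.1 kcal/mol: within the allowance. This step is one of the 244 steps counted.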